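Two bonds have to break in `CC(C)[C@H]1[C@H](C)[C@H:3]2[CH:8]=[CH:7][C@@H:6]1[C:5](=O)[O:4]2>>O=[C:5]=[O:4].CC(C)[C@H]1[C@H](C)[CH:3]=[CH:8][CH:7]=[CH:6]1`: C6-C5 and C3-O4. Nothing new joins atoms that stand apart in the reactant. The reactant is bicyclic. A six-membered carbon ring holds C3, C8, C7 and C6 in a row, and its two remaining carbons carry the methyl group, next to C3, and the isopropyl group, next to C6. A bridge of two atoms, O4 and C5, spans C3 and C6, with C5 as a carbonyl carbon. Each end of the bridge sits on a ring carbon: O4 on C3, C5 on C6. C7-C8 is the one double bond of the ring as drawn. As drawn, from left to right, this step is a retro-Diels-Alder loss of carbon dioxide from the bicyclic adduct of a 2-pyrone and an alkene.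

On the product side C7-C8 drops to a single bond. C6-C7 rises to a double bond, and so does C8-C3. O4-C5 rises to a double bond in the carbon dioxide that leaves with the carbonyl oxygen of C5. With both bonds gone, the bridge leaves as one molecule, and the ring keeps all six carbons. The methyl and isopropyl groups stay on that ring. What is open is how C3 and C6 let go of the bridge. Watch C6-C5 and C3-O4 from the reactant end onward.

Energies need a convention: unless something else is named, an energy here is an electronic energy at B3LYP-D3(BJ)/def2-SVP in the gas phase, and a barrier is counted from the minimum at the reactant end of the path. The bond orders are of Wiberg's kind, in the IAO basis. In the calculation, on C6-C5 and C3-O4, 4% into the stretch of the path in which the bonds change, the electronic energy at B3LYP-D3(BJ)/def2-SVP in the gas phase stands at 8.5 kcal/mol above the minimum at the reactant end of the path; C6-C5 is 1.53 Å long (bond order 0.92), C3-O4 is 1.66 Å long (0.79).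

How high does the path go? The calculation has a barrier in electronic energy above the minimum at the reactant end of the path at B3LYP-D3(BJ)/def2-SVP in the gas phase that comes to 30.8 kcal/mol. Beside it stands a barrier in electronic energy above the minimum at the reactant end of the path at ωB97M-V/def2-TZVP//B3LYP-D3(BJ)/def2-SVP in the gas phase that comes to 37.6 kcal/mol.

Where on the path does the transition state lie? The transition state comes at 52% of the stretch of the path in which the bonds change. Judged by how far the bond changes have come at the transition state, 54% on average (under 40% early, over 60% late), the transition state is central; the per cent of the stretch says where it lies on the way, which is another measure.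

Do C3-O4 and C6-C5 change together, or one after the other? Along the path C3-O4 changes before C6-C5. Bond by bond, C3-O4 reaches half of its change at 38% of the stretch of the path in which the bonds change, and C6-C5 reaches half of its change at 60% of that stretch. At the saddle point itself, at the transition state, C3-O4 is further along than C6-C5. For the whole step, the path runs in one stage.

How far have C6-C5 and C3-O4 come at the close of the stretch? 100% into the stretch of the path in which the bonds change, the electronic energy at B3LYP-D3(BJ)/def2-SVP in the gas phase stands at 11.2 kcal/mol above the minimum at the reactant end of the path; C6-C5 is 2.38 Å long (bond order 0.08), C3-O4 is 2.54 Å long (0.02). At 100% of that stretch the path is not yet at its end: the energy there lies 18.4 kcal/mol above the minimum at the product end of the path. The step has a -7.2 kcal/mol reaction energy in electronic energy between the minima at the two ends of the path at B3LYP-D3(BJ)/def2-SVP in the gas phase.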